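`C[C:9](O)=[O:6].O[CH:2]=[CH2:8]`

Both reactions use the same carbonyl partner, `C[C:9](O)=[O:6]`, in which C9 bears a methyl group and a hydroxy group and is doubly bonded to O6. The other partner is a terminal alkene. Its carbon C8 is an unsubstituted methylene end, and its inner carbon C2 carries the one group that varies: a hydroxy group in `O[CH:2]=[CH2:8]`, a methyl group in `C[CH:2]=[CH2:8]`. The varied group thus sits directly on an atom that receives a new bond. In the product a ring of four atoms is closed: C9-C8 forms and O6-C2 forms, while C2-C8 drops to a single bond and C9-O6 drops to a single bond. For the hydroxy member the whole change is `C[C:9](O)=[O:6].O[CH:2]=[CH2:8]>>C[C:9]1(O)[O:6][CH:2](O)[CH2:8]1`, and the methyl member gives `C[C:9]1(O)[O:6][CH:2](C)[CH2:8]1`.

From the structures alone, the forecaster reasoned that the two new bonds would develop unevenly. It reasoned that the carbonyl carbon would attack the alkene terminus as electrophile, and that positive charge would gather on the inner alkene carbon. The group on that carbon was therefore expected to govern the barrier. The forecaster thought that a methyl group would stabilise such a charge only weakly. A hydroxy group, the forecaster argued, would feed its lone pair into the alkene, and that donation should both sharpen the terminus as a nucleophile and spread the charge on the substituted carbon. The forecaster also pictured a contact of the hydroxy hydrogen with an oxygen of the acid that would bring the partners into position. The hydroxy member was accordingly expected to have the lower barrier, by a clear margin.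

For the energies, what follows is electronic energy at B3LYP-D3/TZVP in the gas phase wherever nothing else is named, with each barrier counted from the separate reactants, each as the data set optimised it on its own. The energies are the RGD1 data set's own, at B3LYP-D3/TZVP; the set assigned each saddle point to its reaction with a trained classifier and reports no path followed from any of them at a DFT level; bond orders and charges are ours, at B3LYP-D3(BJ)/def2-SVP on the data set's geometries. The calculation gives the effect of the exchange directly: the barrier in electronic energy at B3LYP-D3/TZVP in the gas phase (above the separate reactants, each as the data set optimised it on its own) of the hydroxy member lies 9.2 kcal/mol below that of the methyl member. On the direction of the effect: the blind forecast that the hydroxy member would have the lower barrier holds: the barrier in electronic energy at B3LYP-D3/TZVP in the gas phase (above the separate reactants, each as the data set optimised it on its own) for the methyl member, 52.7 kcal/mol, is higher than that for the hydroxy member, 43.5 kcal/mol. On its size: the blind forecast of 6.0 kcal/mol for the gap by which the hydroxy member would lie below the other, both barriers taken in electronic energy at B3LYP-D3/TZVP in the gas phase (above the separate reactants, each as the data set optimised it on its own), came out 3.2 kcal/mol too small.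

Next comes each saddle point, for which the bond orders are of Wiberg's kind, in the IAO basis and the charges are IAO charges, at B3LYP-D3(BJ)/def2-SVP on the data set's geometries. The carbon-carbon bond to the alkene terminus is taken up at the start: the share of its change in bond order that C9-C8 has made at the transition state of the methyl member, 47%, is smaller than that at the transition state of the hydroxy member, 57%. For the bond to the substituted carbon, the share of its change in bond order that O6-C2 has made at the transition state of the hydroxy member, 26%, is smaller than that at the transition state of the methyl member, 32%. Within the hydroxy member, C9-C8 is further along than O6-C2 at the transition state of the hydroxy member. As to position, the transition state of the hydroxy member is central, whereas the transition state of the methyl member is early. The charges on the reacting atoms come next. On the carbon that bears the varied group, the charge on C2 at the transition state of the methyl member, 0.13 e, is more negative than that at the transition state of the hydroxy member, 0.28 e. On the alkene terminus, the charge on C8 at the transition state of the methyl member, -0.43 e, and that at the transition state of the hydroxy member, -0.42 e, are about the same. The carbonyl carbon appears as C9 with a charge of 0.52 e at the transition state of the hydroxy member and as C9 with a charge of 0.54 e at the transition state of the methyl member. For the two products, the reaction energy in electronic energy at B3LYP-D3/TZVP in the gas phase (between the molecules of the two sides, each as the data set optimised it on its own) for the methyl member, 5.7 kcal/mol, is higher than that for the hydroxy member, 1.9 kcal/mol. That leaves the carbonyl oxygen: the charge on O6 at the transition state of the hydroxy member, -0.68 e, is more negative than that at the transition state of the methyl member, -0.64 e. Which charge on O6 goes with the lower barrier in this pair? In this pair the lower barrier in electronic energy at B3LYP-D3/TZVP in the gas phase goes with the more negative charge on O6 at the transition state.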